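`CO[C:3]([CH:1]=[CH2:4])=[CH2:8].N#C[C:7](C#N)=[CH2:9]`

Two dienes are compared here, and they differ in one group on C3. The methoxy member starts from `C=CC(=C)OC` and the methyl member from `C=CC(=C)C`; both meet the same partner, `[CH2:9]=[C:7](C#N)C#N`, which bears two cyano groups on C7. The labelled reaction of the methoxy member is drawn as `CO[C:3]([CH:1]=[CH2:4])=[CH2:8].N#C[C:7](C#N)=[CH2:9]>>CO[C:3]1=[CH:1][CH2:4][C:7](C#N)(C#N)[CH2:9][CH2:8]1`, and that of the methyl member as `C[C:3]([CH:1]=[CH2:4])=[CH2:8].N#C[C:7](C#N)=[CH2:9]>>C[C:3]1=[CH:1][CH2:4][C:7](C#N)(C#N)[CH2:9][CH2:8]1`. Two bonds form, C4-C7 and C8-C9, and they close a ring of six atoms. C1-C3 rises to a double bond, C4-C1 drops to a single bond, C3-C8 drops to a single bond and C7-C9 drops to a single bond. The varied group sits on C3, which forms no new bond of its own. C3 is joined directly to C8, one end of the diene, whereas C4, the other end, lies beyond C1.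

The forecaster reasoned that both groups would act as donors toward a strongly electron-poor dienophile. It expected the oxygen lone pair to raise the filled frontier orbital of the diene and to shrink its energy gap to the dienophile. The forecaster thought that the methyl group would donate only weakly and have a much smaller effect. The forecaster argued that the sensitivity to donation should be high with this dienophile. The forecaster concluded that the methoxy member would have the lower barrier, and it guessed a size for the gap as well.

Unless the sentence names something else, read every energy as electronic energy at ωB97M-V/def2-TZVP on geometries from B3LYP-D3(BJ)/def2-SVP in the gas phase and every barrier as measured from the separated molecules. On the order of the two members, the blind forecast that the methoxy member would have the lower barrier holds: the barrier in electronic energy above the separated molecules at ωB97M-V/def2-TZVP//B3LYP-D3(BJ)/def2-SVP in the gas phase for the methoxy member, 10.1 kcal/mol, is lower than that for the methyl member, 12.7 kcal/mol. The blind forecast of 3.0 kcal/mol for the gap by which the methoxy member would lie below the other, both barriers taken in electronic energy above the separated molecules at ωB97M-V/def2-TZVP//B3LYP-D3(BJ)/def2-SVP in the gas phase, came out 0.4 kcal/mol too large, which counts as a hit. In the calculation, the barrier in electronic energy above the separated molecules at ωB97M-V/def2-TZVP//B3LYP-D3(BJ)/def2-SVP in the gas phase of the methoxy member lies 2.6 kcal/mol below that of the methyl member. Beside this stands a second comparison of the pair: the barrier in electronic energy above the separated molecules at B3LYP-D3(BJ)/def2-SVP in the gas phase for the methyl member, 5.7 kcal/mol, is higher than that for the methoxy member, 2.4 kcal/mol.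

In each transition state the reacting atoms form a ring of six atoms. Attention turns to the two forming bonds, C8-C9 beside the changed group and C4-C7 at the other end of the diene. How far has each bond come? Here by bond order is meant the Wiberg bond order in the IAO basis, by charge the IAO charge, at B3LYP-D3(BJ)/def2-SVP. C8-C9 is further along than C4-C7 at the transition state of the methoxy member, and at the transition state of the methyl member, C4-C7 is less advanced than C8-C9. In terms of overall progress, the two forming bonds have made 27% of their change in bond order on average at the transition state of the methoxy member, and the two forming bonds have made 32% of their change in bond order on average at the transition state of the methyl member. The evenness of the two bonds has its own measure: the synchronicity at the transition state of the methyl member, 0.47, is larger than that at the transition state of the methoxy member, 0.31. The transition state is early in both members. Where the step ends, the reaction energy in electronic energy between the separate, relaxed molecules of the two sides at ωB97M-V/def2-TZVP//B3LYP-D3(BJ)/def2-SVP in the gas phase for the methyl member, -48.8 kcal/mol, and that for the methoxy member, -48.6 kcal/mol, are about the same.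

The charges on the four carbons of the new bonds come next. The two members are about the same in the charge on C4 and the charge on C9, all at the transition state. The remaining two carbons are C7 and C8. The charge on C7 at the transition state of the methyl member, -0.13 e, is more positive than that at the transition state of the methoxy member, -0.16 e. At the carbon joined to C3, the charge on C8 at the transition state of the methoxy member, -0.30 e, is more negative than that at the transition state of the methyl member, -0.26 e. Which of these two charges goes with the barrier in this pair?

In this pair the lower barrier in electronic energy above the separated molecules at ωB97M-V/def2-TZVP//B3LYP-D3(BJ)/def2-SVP in the gas phase goes with the more negative charge on C8 at the transition state.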